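Which bonds have to be made and which broken in `[N-:1]=[N+:7]=[O:3].CCOC[C:9]#[CH:8]>>CCOC[c:9]1[n:1][n:7][o:3][cH:8]1`?

The step drawn here, read from left to right, is a 1,3-dipolar cycloaddition of nitrous oxide to an alkyne.

Two bonds form, O3-C8 and N1-C9, and no pair of bonded atoms comes apart on the product side. The molecule on the left is nitrous oxide, a chain of three atoms: N1 is the end nitrogen with a formal negative charge, N7 the middle nitrogen with a formal positive charge, and O3 the end oxygen. Neither N1 nor O3 carries a substituent. Its partner is an alkyne with the triple bond C8-C9 at the end of its chain: C8 carries one hydrogen, and C9 carries a methylene group joined through an ether oxygen to an ethyl group. The product is an uncharged five-membered ring of two carbons, two nitrogens and one oxygen. C8-C9, drawn triple in the alkyne, and O3-N7 and N7-N1, drawn double in nitrous oxide, are ring bonds there.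

The geometries come from B3LYP-D3(BJ)/def2-SVP and stay the same at both levels; a reaction energy is the difference between the separate, relaxed molecules of the two sides; electronic energies in the gas phase are used throughout. From B3LYP/def2-SVP to B3LYP-D3(BJ)/def2-SVP this step's reaction energy goes from -41.6 kcal/mol to -45.5 kcal/mol: the reaction energy shifts by -3.9 kcal/mol. Over 119 counted steps of this class, shifts run from -6.0 kcal/mol to -3.9 kcal/mol in eight cases of ten, with a median of -4.3 kcal/mol; this step, one of those counted, lies at the upper end of that span. As to a further step of the class, take 4.3 kcal/mol off its reaction energy at B3LYP/def2-SVP to estimate the one at B3LYP-D3(BJ)/def2-SVP; 1.7 kcal/mol is the margin, as far as that span reaches from the median; the margin is on the shift between the two levels alone, not on how accurate either level is. On this step: -41.6 kcal/mol less 4.3 kcal/mol gives -45.9 kcal/mol, where B3LYP-D3(BJ)/def2-SVP gives -45.5 kcal/mol, 0.4 kcal/mol away, inside the margin; without the median shift the two values lie 3.9 kcal/mol apart.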